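`O=[N+]([O-])c1ccc([C:8]([S:5][CH2:1][CH:2]=[CH2:6])=[CH2:3])cc1`

A: Start with the ring of six atoms in which the bonds change: C3, C8, S5, C1, C2 and C6, with C6 and C3 as the two ends that meet. The reaction as drawn is `O=[N+]([O-])c1ccc([C:8]([S:5][CH2:1][CH:2]=[CH2:6])=[CH2:3])cc1>>O=[N+]([O-])c1ccc([C:8](=[S:5])[CH2:3][CH2:6][CH:2]=[CH2:1])cc1`.

B: Read it off for me. What is bonded to what on the left?

A: S5 links C8 and C1. C8 carries a double bond to C3 and, outside the six atoms, a benzene ring with a nitro group para to C8. C1 is a methylene group joined to C2, and C2 carries a double bond to C6.

B: And on the right?

A: There C8 carries a double bond to S5, and a chain runs from C8 through C3, C6 and C2 to C1, with a double bond between C2 and C1. The nitro-bearing ring stays on C8 throughout. C3-C6 forms and S5-C1 breaks.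

B: What about the bonds inside the six atoms that neither form nor break?

A: C8-S5 rises to a double bond and C1-C2 rises to a double bond. C3-C8 drops to a single bond and C2-C6 drops to a single bond. As drawn, from left to right, this step is a Claisen-type [3,3]-sigmatropic rearrangement of an allyl vinyl or allyl aryl ether, sulfide or amine.

B: That leaves three open matters: the place of the transition state, the height of the barrier, and the state of C3-C6 and S5-C1 along the path. What footing do the numbers stand on?

A: Unless the sentence names something else, read every energy as electronic energy at B3LYP-D3(BJ)/def2-SVP in the gas phase and every barrier as measured from the minimum at the reactant end of the path. The bond orders are of Wiberg's kind, in the IAO basis.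

B: Where does the transition state lie?

A: The transition state is reached at 45% of the stretch of the path in which the bonds change.

B: And how does it rate on the scale from early to late?

A: Early or late is judged here by the bond orders: on average the two forming and breaking bonds have come 47% of their way at the transition state (early under 40%, late over 60%), which makes it central; the place on the way, in per cent of the stretch, is a second measure. The path has a single stage. At the transition state, the ring through C3, C8, S5, C1, C2 and C6 is a chair.

B: How high is the barrier?

A: The calculation gives a barrier of 18.7 kcal/mol in electronic energy above the minimum at the reactant end of the path at B3LYP-D3(BJ)/def2-SVP in the gas phase. Beside it stands a barrier of 25.5 kcal/mol in electronic energy above the minimum at the reactant end of the path at ωB97M-V/def2-TZVP//B3LYP-D3(BJ)/def2-SVP in the gas phase.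

B: What do C3-C6 and S5-C1 show at the top?

A: At 45% of the stretch of the path in which the bonds change, the electronic energy at B3LYP-D3(BJ)/def2-SVP in the gas phase is 18.7 kcal/mol above the minimum at the reactant end of the path, with C3-C6 at 2.07 Å (bond order 0.47), S5-C1 at 2.26 Å (0.52).

B: And what do C3-C6 and S5-C1 show further along the path?

A: At 98% of that stretch the energy is 0.6 kcal/mol, with C3-C6 at 1.58 Å (bond order 0.93), S5-C1 at 2.90 Å (0.06). From the point at 98% of that stretch the energy has 4.5 kcal/mol yet to fall to the minimum at the product end of the path. Next comes a reaction energy of -3.9 kcal/mol in electronic energy between the minima at the two ends of the path at B3LYP-D3(BJ)/def2-SVP in the gas phase.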